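`C[N-:4][N+:7]#[C:6]c1cccc(C#N)c1.C[N:5]=[CH2:1]`

Ring first: five atoms, N4, N7, C6, N5 and C1, in the step drawn as `C[N-:4][N+:7]#[C:6]c1cccc(C#N)c1.C[N:5]=[CH2:1]>>C[N:4]1[N:7]=[C:6](c2cccc(C#N)c2)[N:5](C)[CH2:1]1`. The step drawn here, read from left to right, is a 1,3-dipolar cycloaddition of a nitrile imine to an imine. Partner A is `C[N-:4][N+:7]#[C:6]c1cccc(C#N)c1`, which bears N4, C6 and N7, and partner B is `[CH2:1]=[N:5]C`, which bears C1 and N5.

Reading the drawing: partner A offers a chain of three reacting atoms. N4 carries a methyl group and the formal negative charge, N7 the formal positive charge, and C6 an aryl ring with a cyano group meta to the point of attachment. Partner B offers two reacting atoms: N5 with its methyl group, and C1, a methylene end. Two bonds form, C6-N5 and N4-C1, and they close the ring. N5-C1 drops to a single bond. C6-N7 is drawn triple in partner A and double in the product. The cyano group lies outside the ring and is drawn alike on both sides.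

Questions to carry along. Which pairing of frontier orbitals is closer in energy? How long are the two new bonds at the saddle point, and how far has each come? Do they start at once, or does one change ahead of the other along the path? How high is the climb, and where does the step end?

Orbitals: The gap from the HOMO of partner B to the LUMO of partner A at B3LYP-D3(BJ)/def2-SVP, 4.8 eV, is smaller than the gap from the HOMO of partner A to the LUMO of partner B at B3LYP-D3(BJ)/def2-SVP, 5.9 eV.

Now the saddle point. C6-N5 at the transition state, 2.15 Å, is shorter than N4-C1, 2.54 Å. The finished ring has a C6-N5 distance of 1.41 Å at the product end of the path and an N4-C1 distance of 1.46 Å.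

Bond orders are Wiberg bond orders in the IAO basis and charges are IAO charges, at B3LYP-D3(BJ)/def2-SVP. The bond order of C6-N5 at the transition state, 0.26, is larger than that of N4-C1, 0.15. As for how far each has come, C6-N5 stands at 23% of its change in bond order at the transition state, and N4-C1 stands at 14% of its change in bond order. The bonds already present in the partners stand at a bond order of 2.01 for C6-N7, a bond order of 1.79 for N5-C1 and a bond order of 1.45 for N4-N7.

What happens to the charges at the two ends of C6-N5? The calculation has a charge of 0.00 e on C6 at the reactant end of the path, then a charge of 0.07 e on C6 at the transition state. For the other end it has a charge of -0.26 e on N5 at the reactant end of the path, then a charge of -0.24 e on N5 at the transition state.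

Where does this point lie between the two ends of the path? The two forming bonds have made 19% of their change in bond order on average, and the transition state is early. Computed, the two forming bonds show a synchronicity of 0.75 at the transition state. On the sequence, along the path C6-N5 changes before N4-C1, and the path runs in two stages through a single transition state, with no minimum between them.

Next, the height of the saddle point. Unless the sentence names something else, read every energy as enthalpy at ωB97M-V/def2-TZVP on geometries from B3LYP-D3(BJ)/def2-SVP in the gas phase and every barrier as measured from the complex of the two partners. The calculation gives a 7.2 kcal/mol barrier above the complex of the two partners, in enthalpy at ωB97M-V/def2-TZVP//B3LYP-D3(BJ)/def2-SVP in the gas phase. The step ends with a reaction energy of -59.5 kcal/mol between the minima at the two ends of the path, in enthalpy at ωB97M-V/def2-TZVP//B3LYP-D3(BJ)/def2-SVP in the gas phase.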